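The problem as it is set: take the step `C[C@H:8]1C=[CH:5][NH:4][C:3]1=O>>C[CH:8]1C=[CH:5]1.O=[C:3]=[NH:4]`, in which the five-membered ring of `C[C@H]1C=CNC1=O` gives `CC1C=C1` and `N=C=O`. How high is the barrier, and what is the reaction energy? The convention for the answer: barriers are counted from the reactant as the data set optimised it; unless something else is named they are given in electronic energy, in the gas phase, at ωB97X-D3/def2-TZVP. The energies at ωB97X-D3/def2-TZVP are those of the data set of Grambow, Pattanaik and Green; the set checked that the motion of the imaginary mode fits the bonds that change and reports no path followed down from the saddle point; bond orders, charges and any energy named at B3LYP-D3(BJ)/def2-SVP are ours, on the data set's geometries.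

What has to be known before anything else? Which bonds change. In the drawn reactant the ring holds C8, C3, N4, C5 and one further carbon that is doubly bonded to C5. C8 bears the methyl group, and C3 bears the carbonyl oxygen. On the product side C3 and N4 are no longer in a ring with the carbons. C8-C3 breaks. C5-N4 breaks. A three-membered ring stands in the product, so C8-C5 forms. The four reacting atoms C8, C3, N4 and C5 make a four-membered ring at the transition state.

What would one say about the height of the barrier from the structures alone? The forecaster reasoned that the reactant holds a comfortable amide unit next to the ring double bond. It reasoned that the small unsaturated ring of the product would be costly to build and that the cumulated bonds of the other fragment would repay only part of this. The forecaster argued that the methyl group on C8 would give scant help and that no acid or base site would assist the cleavage at nitrogen. A very high barrier was therefore expected.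

How high is it, then? The calculation gives a 122.3 kcal/mol barrier in electronic energy at ωB97X-D3/def2-TZVP in the gas phase (above the reactant as the data set optimised it). On the height of the barrier: the blind forecast of 78.0 kcal/mol for the barrier in electronic energy at ωB97X-D3/def2-TZVP in the gas phase (above the reactant as the data set optimised it) came out 44.3 kcal/mol too low.

What does the product side cost? The calculation gives a reaction energy of 60.7 kcal/mol in electronic energy at ωB97X-D3/def2-TZVP in the gas phase (between the two sides as the data set optimised them). The sceptic then asks what stands against the back reaction, and the calculation gives a 61.6 kcal/mol reverse barrier in electronic energy at ωB97X-D3/def2-TZVP in the gas phase (above the products as the data set optimised them together, as one complex).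

Next, what does the saddle point look like? The forecaster expected the bond to nitrogen to be strongly stretched there. It reasoned that the three-membered ring should be close to closed before the fragments could part, so the forming bond was expected to be the shorter of the two.

For reference, the calculation gives a C5-N4 distance of 1.40 Å in the reactant as the data set optimised it and a C8-C3 distance of 1.53 Å. The saddle point shows C8-C5 at 1.93 Å and C8-C3 at 1.75 Å and C5-N4 at 2.34 Å at the transition state. On the forming bond, the forecast of 1.95 Å for C8-C5 came out 0.02 Å too long, which counts as a hit. On the bond to nitrogen, the forecast of 2.15 Å for C5-N4 came out 0.19 Å too short.

Distances alone say nothing on how much bonding is left, and a second measure is needed: by bond order is meant the Wiberg bond order in the IAO basis, by charge the IAO charge, at B3LYP-D3(BJ)/def2-SVP on the data set's geometries. On how far each has come: C5-N4 has made 83% of its change in bond order at the transition state, and C8-C3 has made 36% of its change in bond order. For the new bond, C8-C5 has made 32% of its change in bond order. The comparison of the two breaking bonds is then plain: at the transition state, C8-C3 is less advanced than C5-N4. What of the bond that stays, inside the departing fragment? The calculation gives a bond order of 1.46 for N4-C3 at the transition state. Where does the charge sit on nitrogen? The calculation gives -0.31 e on N4 in the reactant as the data set optimised it and -0.57 e on N4 at the transition state.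

In short: a barrier of 122.3 kcal/mol in electronic energy at ωB97X-D3/def2-TZVP in the gas phase (above the reactant as the data set optimised it); a reaction energy of 60.7 kcal/mol in electronic energy at ωB97X-D3/def2-TZVP in the gas phase (between the two sides as the data set optimised them).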